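`COC(=O)[C:7]1=[C:6](c2cc(F)cc(F)c2)[CH2:3][O:2][C:5](=O)[CH2:8]1`

Two groups sit on the alkene carbons of the ring: C7 carries a methyl ester group, and C6 carries a phenyl ring with two fluorine atoms, each of them meta to the attachment at C6. Next to these two carbons stand two methylene carbons, C8 on C7 and C3 on C6. C8 is also bonded to the carbonyl carbon C5, and C3 is also bonded to the ring oxygen O2, which closes the ring through its bond to C5. C5 further carries a carbonyl oxygen outside the ring. The reactant, `COC(=O)C1=C(c2cc(F)cc(F)c2)COC(=O)C1`, is thus a six-membered ring of five carbon atoms and one oxygen atom, a cyclic ester with one carbon-carbon double bond inside the ring. With its labels, it is written `COC(=O)[C:7]1=[C:6](c2cc(F)cc(F)c2)[CH2:3][O:2][C:5](=O)[CH2:8]1`.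

The whole change is drawn as one step, `COC(=O)[C:7]1=[C:6](c2cc(F)cc(F)c2)[CH2:3][O:2][C:5](=O)[CH2:8]1>>COC(=O)[C:7]([C:6](c1cc(F)cc(F)c1)=[CH2:3])=[CH2:8].O=[C:5]=[O:2]`, in which this ring comes apart into two molecules. C8-C5 breaks and C3-O2 breaks, which cuts out the unit of C5, O2 and the carbonyl oxygen. In the same step, O2-C5 rises to a double bond, so this unit leaves as carbon dioxide, `O=C=O`. In the four-carbon piece that remains, C8-C7 rises to a double bond, C6-C3 rises to a double bond, and C7-C6 drops to a single bond. The product `[CH2:8]=[C:7]([C:6](=[CH2:3])c1cc(F)cc(F)c1)C(=O)OC` is therefore an open-chain diene, with its carbons in the order C8, C7, C6, C3 and a methylene group at each end. The methyl ester group stays on C7 and the difluorophenyl ring stays on C6, so both substituents stand on the two inner carbons of the diene, side by side.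

As drawn, this reaction is a retro-hetero-Diels-Alder loss of carbon dioxide from a 3,6-dihydro-2-pyranone to a diene; a card of that class is counted over 38 such reactions that we have computed ourselves, each with a path that joins its two ends; all of them start from a 3,6-dihydro-2-pyranone with groups at positions 4 and 5, and have an aryl or hetaryl group as their varied group. The level is ωB97M-V/def2-TZVP//B3LYP-D3(BJ)/def2-SVP in the gas phase, the energies are electronic, and a barrier counts from the minimum at the reactant end of the path. On the card the middle eight tenths of the barriers run from 43.0 kcal/mol to 48.5 kcal/mol, around a median of 44.5 kcal/mol. With each member left out in turn, the median of the others misses its barrier by 1.7 kcal/mol on the mean and comes within two kcal/mol for 71% of them. Made without this reaction, the estimate is 44.5 kcal/mol. Calculated, the barrier is 48.5 kcal/mol. That lies at the upper edge of the span of the card's middle eight tenths. The estimate is 4.0 kcal/mol too low; this miss is larger than the card's mean error, 1.7 kcal/mol. At the saddle point, for C8-C5 eight of ten of the card's reactions have 1.70 Å to 1.78 Å, the card estimates 1.75 Å, and the calculation gives 1.78 Å; for C3-O2 eight of ten of the card's reactions have 2.17 Å to 2.25 Å, the card estimates 2.22 Å, and the calculation gives 2.16 Å. As judged by how far its bonds have changed, the saddle point is central.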